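How far along its path does the saddle point of this azide step lie, and does the step go with its class?

Let us start with the groups at the reacting atoms, in the reaction as drawn: `c1ccc([C:7](c2ccccn2)=[CH:1][CH2:6][N:9]=[N+:3]=[N-:5])nc1>>c1ccc([C:7](c2ccccn2)([N:5]=[N+:3]=[N-:9])[CH:1]=[CH2:6])nc1`. Look at C7 on the left. It carries two pyridine rings, and each ring is joined to C7 through the carbon next to its ring nitrogen. The two rings are alike, and C7 carries no hydrogen. C7 is doubly bonded to C1, which carries one hydrogen. C1 is joined to C6, a methylene carbon with two hydrogens, and C6 carries the azide group through N9. N3 is the central nitrogen of that group and N5 its terminal one, with the positive formal charge on N3 and the negative one on N5. Reading along the chain from N5, you pass N3, N9, C6 and C1 and arrive at C7: six atoms in a row, with the two pyridine rings at the C7 end.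

The step drawn here, read from left to right, is a [3,3]-sigmatropic shift of an allylic azide (Winstein rearrangement).

Now let us go through the change atom by atom. In the product C7 has four neighbours: the two pyridine rings, C1 and N5. The new bond is N5-C7, and it forms at the carbon that holds both rings. N9-C6 breaks, and C6 is left as a methylene end with its two hydrogens. As drawn, then, one bond forms and one breaks. Between them the carbon-carbon double bond moves: C1-C7 drops to a single bond, and C6-C1 rises to a double bond. The azide group stays in one piece and turns end for end. N5, terminal on the left, is the attached nitrogen on the right; N9, attached on the left, is terminal on the right; N3 is central on both sides. The negative formal charge stands on N9 in the product, and the positive one stays on N3. Both sides are drawn with two nitrogen-nitrogen double bonds. The pyridine rings come through with their drawn bonds untouched. On the right, the azide group stands on a carbon that bears two pyridine rings and a vinyl group.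

Energies are electronic, at B3LYP-D3(BJ)/def2-SVP in the gas phase, counted from the minimum at the reactant end of the path; how far a bond has come means the share made of its change in Wiberg bond order between the path's two ends. The barrier comes to 26.9 kcal/mol, the reaction energy to +5.7 kcal/mol. The saddle point in numbers: N5-C7 2.14 Å (bond order 0.33) and N9-C6 2.25 Å (bond order 0.27). On the mean the two forming and breaking bonds have come 54% of their way at the saddle point; the 72 steps of its class computed alike show a median of 52%, eight of ten between 49% and 54%: this step lies at the upper edge of that span, within a point of its end. Up to a reaction energy of +3.5 kcal/mol, their median, these steps make up the less uphill half, with saddle points at a median of 50%; the other half at 54%: in this class the bonds have come less far at the saddle points of the less uphill steps; this step is of the more uphill half. Its class beside two others computed alike, in the order of their median reaction energies; each gives that median and the median of how far the bonds have come at the saddle points: a diimide reduction of an alkyne, 76 steps: -89.2 kcal/mol, 16%; a 6 pi electrocyclic ring closure, 176 steps: -22.7 kcal/mol, 40%; this step's class, 72 steps: +3.5 kcal/mol, 52%. In 0 of every 100 steps of this step's class the bond that stands in N5-C7's place is further along at the saddle point than the one in N9-C6's, in 90 the other way round; in 10 the two are level or no call can be made; in this step N9-C6 is the further along. In this step's class the bonds have come within 3 points of the class's median in eight of ten or more of the steps: so much to allow for on a next step of the class; less far the less uphill that next step is.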